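As drawn, each of the two molecules carries an acetyl group directly on a reacting carbon. In the diazo ketone `CC(=O)[CH:6]=[N+:8]=[N-:1]`, C6 bears that acetyl group and one hydrogen, and it is double-bonded to N8, the central atom of the chain C6, N8, N1. The formal positive charge stands on N8 and the formal negative charge on the terminal nitrogen, N1. In the alkene `CC(=O)[C:5](C)=[CH2:7]`, C5 bears an acetyl group and a methyl group and is double-bonded to C7, a methylene end with two hydrogens and no other substituent. The whole change is written `CC(=O)[CH:6]=[N+:8]=[N-:1].CC(=O)[C:5](C)=[CH2:7]>>CC(=O)[C@@H:6]1[N:8]=[N:1][CH2:7][C@:5]1(C)C(C)=O`.

The two molecules are joined at both ends of the nitrogen-containing chain in one step. C6-C5 forms between the two carbons that bear acetyl groups, and N1-C7 forms between the terminal nitrogen and the methylene carbon. In the same step, C6-N8 drops to a single bond and C5-C7 drops to a single bond. At the transition state, C6, C5, C7, N1 and N8 make up a ring of five atoms.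

The product `CC(=O)[C@@H:6]1[N:8]=[N:1][CH2:7][C@:5]1(C)C(C)=O` is a neutral five-membered ring, running C6, N8, N1, C7, C5 and back to C6, with a double bond between the two adjacent nitrogens. The acetyl group of the diazo ketone stays on C6, which keeps its hydrogen and is now bonded to N8 and C5. The acetyl and methyl groups of the alkene both stay on C5, which has four carbon neighbours: C6, C7, the acetyl carbon and the methyl carbon. The two acetyl groups therefore sit on adjacent ring carbons. C7 keeps its two hydrogens and links C5 to N1. Both C6 and C5 are stereocentres, each drawn with a defined configuration.

As drawn, this reaction is a 1,3-dipolar cycloaddition of a diazo compound to an alkene; a card of that class is counted over 55 such reactions that we have computed ourselves, each with a path that joins its two ends; all of them are computed here along the path that bonds the substituted carbon of the alkene to the carbon end of the dipole, pair a diazo compound with a 1,1-disubstituted alkene, and vary in the group on the diazo carbon and in the second group on the carbon that bears a methyl group. The level is ωB97M-V/def2-TZVP//B3LYP-D3(BJ)/def2-SVP in the gas phase, the energies are electronic, and a barrier counts from the separated molecules. From 13.5 kcal/mol to 24.3 kcal/mol run the middle eight tenths of the card's barriers; the median of all is 18.8 kcal/mol. With each member left out in turn, the median of the others misses its barrier by 3.3 kcal/mol on the mean and comes within two kcal/mol for 47% of them. For this reaction the estimate, the median of the other members, is 19.0 kcal/mol. The barrier from the calculation itself is 17.2 kcal/mol. This barrier lies inside the span in which eight of ten of the card's barriers lie. The estimate is 1.8 kcal/mol too high; this miss is smaller than the card's mean error, 3.3 kcal/mol. At the saddle point, C6-C5: between 2.23 Å and 2.31 Å in eight of ten of the card's reactions, 2.27 Å by the card's estimate, 2.31 Å in the calculation; N1-C7: between 2.04 Å and 2.27 Å in eight of ten of the card's reactions, 2.13 Å by the card's estimate, 2.03 Å in the calculation. By how far its bonds have changed, this is an early transition state.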